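In `C[Si](C)(C)[C:9]1=[CH:7][C@H:8](C)[C:5](=[O:6])[CH2:3]1>>C[Si](C)(C)[C:9](/[CH:7]=[CH:8]/C)=[CH2:3].[C-:5]#[O+:6]` the bonds to settle are C8-C5 and C3-C5: these two break, and no bond forms between atoms that were apart. As drawn, from left to right, this step is a cheletropic loss of carbon monoxide from a cyclic ketone to a diene.

Take the left side atom by atom. The starting material `C[C@H:8]1[CH:7]=[C:9]([Si](C)(C)C)[CH2:3][C:5]1=[O:6]` is a five-membered carbon ring holding a ketone and one carbon-carbon double bond. The ketone carbon is C5, with its oxygen O6. C5 has two ring neighbours, and these are the two carbons it has to let go of: C3 on one side, C8 on the other. C3 is a plain methylene, with two hydrogens and no substituent. C8 is a stereocentre, carrying one hydrogen and a methyl group. Going on round the ring from C8 comes C7, an alkene carbon with one hydrogen, and then C9, which carries the trimethylsilyl group and closes the ring back to C3. The ring double bond is C7-C9, so the silicon group stands on an alkene carbon, and that carbon is bonded to the methylene C3 next to the ketone. The two carbons that part from C5 are therefore not alike as drawn: one is an unsubstituted methylene, the other bears a methyl group.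

Now the right side. Taking C5 and O6 out as `[C-:5]#[O+:6]` leaves a chain of four carbons, C3, C9, C7 and C8, with the methyl group on the C8 end. That chain is the diene `[CH2:3]=[C:9](/[CH:7]=[CH:8]/C)[Si](C)(C)C`. C9-C3 rises to a double bond, C8-C7 rises to a double bond, and C7-C9 drops to a single bond. The C5-O6 link, drawn as a double bond in the ketone, is drawn as a triple bond in the small product. The trimethylsilyl group stays on C9, now an inner carbon of the diene, with C3 as the terminal methylene beside it. The methyl group stays on C8, at the other end of the diene, and the C8-C7 double bond is drawn trans. C8 is no longer a stereocentre in the product. The hydrogens stay on the carbons that held them in the ring.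

Counted from the minimum at the reactant end of the path, the energies are electronic, at B3LYP-D3(BJ)/def2-SVP in the gas phase; how far a bond has come is measured by the share made of its change in Wiberg bond order from end to end of the path. 51.4 kcal/mol up to the saddle point, +27.9 kcal/mol from end to end of the path. The saddle point in numbers: C8-C5 2.18 Å (bond order 0.37) and C3-C5 2.08 Å (bond order 0.43). The 333 steps of its class, computed alike, have a median of 58% for how far the two breaking bonds have come at the saddle point, and eight of ten lie between 56% and 60%; here it is 59% on the mean: this step lies at the upper edge of that span, within a point of its end. Cut in two at their median reaction energy, +28.4 kcal/mol, these steps stand so: the less uphill half has its saddle points at a median of 57%, the other half at 58%: within a point of each other: in this class the two halves do not part; this step is of the less uphill half. Three classes computed alike, in the order of their median reaction energies, each with that median and with the median of how far the bonds have come at its saddle points: 65 steps of the kind a loss of carbon dioxide from a dioxazolone to an isocyanate (the Lossen type): -46.0 kcal/mol, 45%; 142 steps of the kind a loss of carbon dioxide from a beta-lactone ([2+2] cycloreversion to an alkene): -14.7 kcal/mol, 59%; this step's own class, 333 steps: +28.4 kcal/mol, 58%. A next step of this step's class has 2 points to allow for around the class's median: eight of ten or more of its steps keep within that.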